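The anion `CC(C)(C)[O-:2]` carries its formal negative charge on O2, which sits on a carbon bearing three methyl groups. In `C/C=C/[CH2:1][Br:4]` the carbon C1 is a methylene group. It holds Br4 on one side and on the other side it is joined to a carbon-carbon double bond that ends in a methyl group.

Which bonds must change to reach `C/C=C/[CH2:1][O:2]C(C)(C)C` and `[Br-:4]`? O2-C1 forms and C1-Br4 breaks, and the double bond is drawn in the same place on both sides of the arrow. The labelled reaction is `CC(C)(C)[O-:2].C/C=C/[CH2:1][Br:4]>>C/C=C/[CH2:1][O:2]C(C)(C)C.[Br-:4]`.

How high is the saddle point of this step, and what does that figure depend on? An energy needs a convention, and here the level is ωB97M-V/def2-TZVP//B3LYP-D3(BJ)/ma-def2-SVP (with p functions on hydrogen) in a conductor-like polarizable continuum model of acetonitrile and the energies are given in electronic energy, unless something else is named; a barrier is counted from the separated molecules; the geometries were optimised in that medium too. In that convention the calculation gives a barrier in electronic energy above the separated molecules at ωB97M-V/def2-TZVP//B3LYP-D3(BJ)/ma-def2-SVP (with p functions on hydrogen) in a conductor-like polarizable continuum model of acetonitrile that comes to 3.7 kcal/mol.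

What does the vibration of the nuclei add? Zero-point energy is the vibrational energy that a molecule keeps even in its lowest state, summed over all its modes. With it included, the same saddle point shows a barrier in electronic energy with zero-point energy above the separated molecules at ωB97M-V/def2-TZVP//B3LYP-D3(BJ)/ma-def2-SVP (with p functions on hydrogen) in a conductor-like polarizable continuum model of acetonitrile that comes to 3.7 kcal/mol.

And with thermal terms? The enthalpy version is a barrier in enthalpy above the separated molecules at ωB97M-V/def2-TZVP//B3LYP-D3(BJ)/ma-def2-SVP (with p functions on hydrogen) in a conductor-like polarizable continuum model of acetonitrile that comes to 4.2 kcal/mol.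

What happens on the way to free energy? For this step, going from electronic energy to free energy (harmonic, 1 atm) at B3LYP-D3(BJ)/ma-def2-SVP (with p functions on hydrogen) in a conductor-like polarizable continuum model of acetonitrile raises the barrier, counted from the separated molecules, by 9.7 kcal/mol. The computed result is a barrier in free energy (harmonic, 1 atm) above the separated molecules at ωB97M-V/def2-TZVP//B3LYP-D3(BJ)/ma-def2-SVP (with p functions on hydrogen) in a conductor-like polarizable continuum model of acetonitrile that comes to 13.4 kcal/mol.

Does the standard state matter? At the other standard state the harmonic treatment yields a barrier in free energy (harmonic, 1 M) above the separated molecules at ωB97M-V/def2-TZVP//B3LYP-D3(BJ)/ma-def2-SVP (with p functions on hydrogen) in a conductor-like polarizable continuum model of acetonitrile that comes to 11.5 kcal/mol.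

What do other levels make of the same geometries? Side by side, on the geometries optimised at B3LYP-D3(BJ)/ma-def2-SVP (with p functions on hydrogen), the saddle point's and those of the minima on both sides, the barrier in electronic energy above the separated molecules in a conductor-like polarizable continuum model of acetonitrile comes to 1.8 kcal/mol at B3LYP-D3(BJ)/ma-def2-SVP (with p functions on hydrogen), 2.5 kcal/mol at PBE0-D3(BJ)/def2-TZVP, 4.1 kcal/mol at ωB97X-D/def2-TZVP and 3.7 kcal/mol at ωB97M-V/def2-TZVP.

How are the low vibrational modes to be handled? With the changed treatment of these modes one finds a barrier in free energy (low modes after Grimme, 1 atm) above the separated molecules at ωB97M-V/def2-TZVP//B3LYP-D3(BJ)/ma-def2-SVP (with p functions on hydrogen) in a conductor-like polarizable continuum model of acetonitrile that comes to 15.0 kcal/mol. With both choices changed, the low modes and the standard state, the attack of O2 on C1 has a barrier in free energy (low modes after Grimme, 1 M) above the separated molecules at ωB97M-V/def2-TZVP//B3LYP-D3(BJ)/ma-def2-SVP (with p functions on hydrogen) in a conductor-like polarizable continuum model of acetonitrile that comes to 13.1 kcal/mol.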